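`CCC[N-:5]/[N+:6](C)=[N:8]/C.FC(F)(F)[C:7]#[CH:4]`

Which of all the numbers quoted for this step is its barrier?

The ring of five atoms in which the bonds change is made of N5, N6, N8, C4 and C7, and here is the step as drawn: `CCC[N-:5]/[N+:6](C)=[N:8]/C.FC(F)(F)[C:7]#[CH:4]>>CCC[N:5]1[N:6](C)[N:8](C)[CH:4]=[C:7]1C(F)(F)F`. N5 and N8 are the two ends of the chain, with N6 between them. N5 bears the propyl group, while N6 and N8 each bear a methyl group. C7 carries the trifluoromethyl group and C4 its hydrogen. Two bonds form, N8-C4 and N5-C7. N8-N6 drops to a single bond, and C4-C7, triple in the alkyne, is a double bond in the product.

The step drawn here, read from left to right, is a 1,3-dipolar cycloaddition of an azimine to an alkyne.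

Several numbers can describe this one saddle point, all of them correct. How high does it stand above the two separated molecules? What becomes of that height as the kind of energy changes, and what becomes of it on other levels with the same geometries?

What follows is electronic energy at ωB97M-V/def2-TZVP on geometries from B3LYP-D3(BJ)/def2-SVP in the gas phase wherever nothing else is named, with each barrier counted from the separated molecules. Our starting point is a barrier in electronic energy above the separated molecules at ωB97M-V/def2-TZVP//B3LYP-D3(BJ)/def2-SVP in the gas phase that comes to 11.9 kcal/mol.

Zero-point energy comes in next, and the step shows a barrier in electronic energy with zero-point energy above the separated molecules at ωB97M-V/def2-TZVP//B3LYP-D3(BJ)/def2-SVP in the gas phase that comes to 13.1 kcal/mol. Enthalpy is the following kind, with a barrier in enthalpy above the separated molecules at ωB97M-V/def2-TZVP//B3LYP-D3(BJ)/def2-SVP in the gas phase that comes to 12.8 kcal/mol.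

The free energy of activation is the free energy of the saddle point minus that of the separated molecules, at a stated temperature and standard state. In its harmonic form, the step has a barrier in free energy (harmonic, 1 atm) above the separated molecules at ωB97M-V/def2-TZVP//B3LYP-D3(BJ)/def2-SVP in the gas phase that comes to 25.0 kcal/mol. The treatment of the low modes is a further choice, and it brings a barrier in free energy (low modes after Grimme, 1 atm) above the separated molecules at ωB97M-V/def2-TZVP//B3LYP-D3(BJ)/def2-SVP in the gas phase that comes to 26.0 kcal/mol. The standard state is the last choice, and the harmonic treatment then has a barrier in free energy (harmonic, 1 M) above the separated molecules at ωB97M-V/def2-TZVP//B3LYP-D3(BJ)/def2-SVP in the gas phase that comes to 23.1 kcal/mol. With the low modes handled as before, the step shows a barrier in free energy (low modes after Grimme, 1 M) above the separated molecules at ωB97M-V/def2-TZVP//B3LYP-D3(BJ)/def2-SVP in the gas phase that comes to 24.1 kcal/mol. Seen from the level of the geometries, going from electronic energy to free energy (harmonic, 1 M) at B3LYP-D3(BJ)/def2-SVP in the gas phase raises the barrier, counted from the separated molecules, by 11.2 kcal/mol.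

Now for the level of theory. Keeping the structures of the saddle point and of the minima on both sides as B3LYP-D3(BJ)/def2-SVP gave them, the barrier in electronic energy above the separated molecules in the gas phase is 7.3 kcal/mol at B3LYP-D3(BJ)/def2-SVP, 12.0 kcal/mol at ωB97X-D/6-311+G(d,p), 9.9 kcal/mol at ωB97X-D/def2-SVP and 11.9 kcal/mol at ωB97M-V/def2-TZVP. Two of these entries can also be read as shifts. In the first case, going from B3LYP-D3(BJ)/def2-SVP to ωB97X-D/6-311+G(d,p)//B3LYP-D3(BJ)/def2-SVP, in electronic energy in the gas phase, raises the barrier, counted from the separated molecules, by 4.7 kcal/mol. In the second, going from B3LYP-D3(BJ)/def2-SVP to ωB97X-D/def2-SVP//B3LYP-D3(BJ)/def2-SVP, in electronic energy in the gas phase, raises the barrier, counted from the separated molecules, by 2.6 kcal/mol.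

Where does the path end? It ends in the five-membered ring of `CCCN1C(C(F)(F)F)=CN(C)N1C`. The step has a reaction energy of -57.0 kcal/mol in electronic energy between the minima at the two ends of the path at ωB97M-V/def2-TZVP//B3LYP-D3(BJ)/def2-SVP in the gas phase. The same path shows a reaction energy of -55.8 kcal/mol in electronic energy between the minima at the two ends of the path at B3LYP-D3(BJ)/def2-SVP in the gas phase.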